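Let us read this one off the drawing, starting with the reactant `CC(O)OC(O)C(=O)O`, or with labels on the reacting atoms `C[CH:6](OC(O)[C:7](O)=[O:9])[OH:2]`. Look at C6. It carries a methyl group, the hydrogen H6, the hydroxyl oxygen O2 with its hydrogen H2, and an ether oxygen. That ether oxygen leads to a carbon bearing a hydroxyl group, and this carbon is bonded to C7. What is C7? It is the carbon of a carboxylic acid group, with the carbonyl oxygen O9 and a hydroxyl group of its own.

Now look at the product, `C[C:6](OC(O)[CH:7](O)[OH:9])=[O:2]`. C6 has given up H6 and O2 has given up H2. C7 now holds the former H6, and O9 now holds the former H2. You can write down the changes directly. C7-H6 forms and O9-H2 forms. C6-H6 breaks and O2-H2 breaks. C6-O2 rises to a double bond, and C7-O9 drops to a single bond. Two hydrogens leave one end of the molecule and arrive at the other end of the same molecule. The reacting atoms C6, H6, C7, O9, H2 and O2 form a ring of six atoms at the transition state.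

What is open? Where on the path does the transition state lie? Do the four bonds to hydrogen change in one go or in separate stages? How high is the barrier?

Two conventions, and then we walk. You need to know that the bond orders are of Wiberg's kind, in the IAO basis and the charges are IAO charges. Likewise, energies are given in electronic energy at B3LYP-D3(BJ)/def2-SVP in the gas phase, unless something else is named, and a barrier is counted from the minimum at the reactant end of the path.

Start on the reactant side and keep your eye on the two hydrogens and on the atoms that will receive them. In the calculation, at 24% of the stretch of the path in which the bonds change the electronic energy at B3LYP-D3(BJ)/def2-SVP in the gas phase is 16.9 kcal/mol above the minimum at the reactant end of the path, with C7-H6 at 1.89 Å (bond order 0.05), O9-H2 at 1.60 Å (0.12), C6-H6 at 1.12 Å (0.86), O2-H2 at 0.98 Å (0.74).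

Where does the top of the path come? The computed path answers that the transition state lies at 53% of the stretch of the path in which the bonds change. By another yardstick, judged by how far the bond changes have come, the transition state is central.

Next, compare each hydrogen's old bond with its new one at that top. For H6, at the transition state, C6-H6 and C7-H6 are about equally far along. For H2, O2-H2 and O9-H2 are about equally far along at the transition state.

You may also ask where on the path each of the four bonds reaches its midpoint. For the bonds to H6, C6-H6 is half changed at 50% of the stretch of the path in which the bonds change, and C7-H6 is half changed at 51% of that stretch. For the bonds to H2, O2-H2 is half changed at 55% of that stretch, and O9-H2 is half changed at 55% of that stretch.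

And the stages? On that question, along the path the bonds change in one stage.

Now go past the top toward the product and look again at the same four distances, asking which atoms hold H6 and H2 there. On the product side, at 76% of the stretch of the path in which the bonds change the electronic energy at B3LYP-D3(BJ)/def2-SVP in the gas phase is 26.1 kcal/mol above the minimum at the reactant end of the path, with C7-H6 at 1.13 Å (bond order 0.85), O9-H2 at 1.00 Å (0.70), C6-H6 at 1.87 Å (0.06), O2-H2 at 1.53 Å (0.16).

That leaves the height. For the path we have just walked, the calculation gives a barrier of 43.4 kcal/mol in electronic energy above the minimum at the reactant end of the path at B3LYP-D3(BJ)/def2-SVP in the gas phase. On the same geometries, a second method yields a barrier of 48.3 kcal/mol in electronic energy above the minimum at the reactant end of the path at ωB97M-V/def2-TZVP//B3LYP-D3(BJ)/def2-SVP in the gas phase.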